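Look at what the drawing puts on the reacting atoms in `CC(C)[C:8]#[N+:6][N-:5]/[CH:1]=[N:9]/C>>CC(C)[c:8]1[n:9](C)[cH:1][n:5][n:6]1`. C8 carries an isopropyl group and is triple-bonded to N6, which bears the formal plus charge. N9 carries a methyl group and is double-bonded to C1, a carbon with one hydrogen. Between them stands N5, with the formal minus charge, joined to N6 and to C1. So the open chain runs C8, N6, N5, C1, N9, and you can see that its two ends have to meet.

The step drawn here, read from left to right, is a ring closure of an N-imidoyl nitrile imine to a 4H-1,2,4-triazole.

What has to change? The drawing shows one new bond, C8-N9, and no bond breaks. The product `CC(C)[c:8]1[n:6][n:5][cH:1][n:9]1C` has a five-membered ring. Around that ring the drawn bonds shift as well: N5-C1 gains double-bond character, C1-N9 drops to a single bond, and C8-N6 goes from triple to double.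

That leaves you with some open questions. How close are the two ends at the saddle point? How far has each bond moved by then? Does charge shift at either end?

Take the distance. The optimised saddle point has a C8-N9 distance of 2.48 Å at the transition state.

Now the bonds. For this part, the bond orders are of Wiberg's kind, in the IAO basis and the charges are IAO charges, at B3LYP-D3(BJ)/def2-SVP. At the saddle point you find C8-N9 with a bond order of 0.18 at the transition state, and C8-N9 has covered 10% of the way to its product bond order. Around the ring you have N5-C1 with a bond order of 1.22, C8-N6 with a bond order of 2.28 and C1-N9 with a bond order of 1.72.

And the charges at the two ends? The calculation has C8 with a charge of 0.05 e at the reactant end of the path and C8 with a charge of 0.14 e at the transition state. At the other end it has N9 with a charge of -0.36 e at the reactant end of the path and N9 with a charge of -0.36 e at the transition state.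

Where does that place the saddle point on the path? The saddle point is early. What about the sequence of events? Along the path the bonds change in one stage.

How high is the climb to that point? Unless the sentence names something else, read every energy as electronic energy at ωB97M-V/def2-TZVP on geometries from B3LYP-D3(BJ)/def2-SVP in the gas phase and every barrier as measured from the reactant at its lowest located minimum. The calculation gives a barrier of 3.5 kcal/mol above the reactant at its lowest located minimum, in electronic energy at ωB97M-V/def2-TZVP//B3LYP-D3(BJ)/def2-SVP in the gas phase.

And where does the step end? It ends at a reaction energy of -61.2 kcal/mol between the reactant and the product, each at its lowest located minimum, in electronic energy at ωB97M-V/def2-TZVP//B3LYP-D3(BJ)/def2-SVP in the gas phase.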